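How high is the barrier of the step `CCC/[N:4]=[CH:9]/[C:3](CC)=[N+:2]=[N-:5]>>CCC[n:4]1[cH:9][c:3](CC)[n:2][n:5]1`, and how does that number depend on where the count starts and on the level of theory?

A propyl group sits on N4, an ethyl group sits on C3, and C9 between them carries one hydrogen. N4 is double-bonded to C9, C9 is joined to C3, C3 is double-bonded to N2, and N2 is double-bonded to N5. As drawn, N2 bears a formal positive charge and N5 a formal negative one. Only one bond forms, N4-N5, and none breaks. The drawn product holds a five-membered ring. As drawn, from left to right, this step is a ring closure of an alpha-diazoimine to a 1,2,3-triazole.

The forecaster reasoned that the new bond would arise from the pi system of a six-electron chain. It pictured a concerted closure of a dipole onto its own terminus. The forecaster expected that neither alkyl group would block the closure. The reactant should need N4 and N5 on the same side of the C9-C3 bond, and a small rotational cost should be folded into the barrier. The forecaster argued that an open diazo compound would be a high-energy species. It expected the triazole ring and the loss of charge separation to stabilize the product.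

Energies are given in electronic energy at ωB97M-V/def2-TZVP//B3LYP-D3(BJ)/def2-SVP in the gas phase and a barrier is counted from the reactant at its lowest located minimum, unless something else is named. The calculation arrives at a barrier of 10.7 kcal/mol in electronic energy above the reactant at its lowest located minimum at ωB97M-V/def2-TZVP//B3LYP-D3(BJ)/def2-SVP in the gas phase. On the height of the climb, the blind forecast of 11.0 kcal/mol for the barrier in electronic energy above the reactant at its lowest located minimum at ωB97M-V/def2-TZVP//B3LYP-D3(BJ)/def2-SVP in the gas phase turned out 0.3 kcal/mol too high, which counts as a hit.

The same saddle point has a second starting point for the count. This one brings a barrier of 8.9 kcal/mol in electronic energy above the minimum at the reactant end of the path at ωB97M-V/def2-TZVP//B3LYP-D3(BJ)/def2-SVP in the gas phase.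

The next question is the level of theory, with the geometries left untouched. With the saddle point and the minima on both sides kept as optimised at B3LYP-D3(BJ)/def2-SVP, the barrier in electronic energy above the reactant at its lowest located minimum in the gas phase comes to 9.8 kcal/mol at B3LYP-D3(BJ)/def2-SVP, 9.5 kcal/mol at B3LYP-D3(BJ)/6-31G(d), 10.7 kcal/mol at B3LYP-D3(BJ)/def2-TZVP, 9.8 kcal/mol at PBE0-D3(BJ)/def2-SVP and 10.7 kcal/mol at ωB97M-V/def2-TZVP. Taking the levels one at a time, set against B3LYP-D3(BJ)/def2-SVP, B3LYP-D3(BJ)/6-31G(d)//B3LYP-D3(BJ)/def2-SVP moves the barrier, counted from the reactant at its lowest located minimum, by 0.3 kcal/mol: the two values count as about the same; both barriers are in electronic energy in the gas phase. Next, set against B3LYP-D3(BJ)/def2-SVP, B3LYP-D3(BJ)/def2-TZVP//B3LYP-D3(BJ)/def2-SVP moves the barrier, counted from the reactant at its lowest located minimum, by 0.9 kcal/mol: the two values count as about the same; both barriers are in electronic energy in the gas phase. Finally, set against B3LYP-D3(BJ)/def2-SVP, PBE0-D3(BJ)/def2-SVP//B3LYP-D3(BJ)/def2-SVP moves the barrier, counted from the reactant at its lowest located minimum, by 0.0 kcal/mol: the two values count as about the same; both barriers are in electronic energy in the gas phase.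

There remains the place where the step leads. The step has a reaction energy that comes to -28.4 kcal/mol in electronic energy between the reactant and the product, each at its lowest located minimum at ωB97M-V/def2-TZVP//B3LYP-D3(BJ)/def2-SVP in the gas phase. The path has a reaction energy that comes to -30.2 kcal/mol in electronic energy between the minima at the two ends of the path at ωB97M-V/def2-TZVP//B3LYP-D3(BJ)/def2-SVP in the gas phase. The path also shows a reaction energy that comes to -25.4 kcal/mol in electronic energy between the minima at the two ends of the path at B3LYP-D3(BJ)/def2-SVP in the gas phase. The blind forecast of -32.0 kcal/mol for the reaction energy in electronic energy between the reactant and the product, each at its lowest located minimum at ωB97M-V/def2-TZVP//B3LYP-D3(BJ)/def2-SVP in the gas phase turned out 3.6 kcal/mol too low.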